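`Clc1ccc(OCCCn2cc([CH:3]=[O:2])c3ccccc32)cc1.[RuH:5]<-1<-2<-3<-4<-56(<-[NH2:4]CC[N]6S(=O)(c6ccc(C)cc6)=O)<-[cH]6[c]5(C)[cH]4[cH]1[c]3(C(C)C)[cH]62`

You asked what this ruthenium hydride does to an aldehyde. The organic partner is that aldehyde: O2 is bonded to C3, and C3 is bonded to an indole ring whose nitrogen carries a propyl chain ending in a chlorophenoxy group. Nothing bonds it to the metal in the drawing. Here is the step, with the aldehyde beside a ruthenium hydride: `Clc1ccc(OCCCn2cc([CH:3]=[O:2])c3ccccc32)cc1.[RuH:5]<-1<-2<-3<-4<-56(<-[NH2:4]CC[N]6S(=O)(c6ccc(C)cc6)=O)<-[cH]6[c]5(C)[cH]4[cH]1[c]3(C(C)C)[cH]62>>Clc1ccc(OCCCn2cc([CH2:3][OH:2])c3ccccc32)cc1.[Ru:5]<-1<-2<-3<-4<-56(<-[c]7(C)[cH]5[cH]4[c]3([cH]1[cH]27)C(C)C)[NH:4]CC[N]6S(=O)(c1ccc(cc1)C)=O`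

Coordinates and energies were produced by OrbMol v2 (a neural network potential). Take the drawing from the metal outward. An arrow in the drawing shows a ligand atom that lends electrons to the metal, and neighbouring carbons with arrows are held side-on as one unit. In the starting complex Ru5 bears cymene and a tosylated ethylenediamine. On the metal sit the hydride H5 and the nitrogen N4, and N4 carries the proton H4. The tosyl group is on the other nitrogen of the diamine. The step is a transfer of two hydrogens, one from ruthenium and one from nitrogen, to a carbonyl group. As the drawing has it, C3-H5 and O2-H4 form while Ru5-H5 and N4-H4 break. The product is an alcohol with its indole ring intact, and N4 stays bonded to Ru5.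

The drawing leaves questions open. Do the partners stay apart? How does the aldehyde lie against the catalyst? Do the hydrogens travel in step?

The two drawn molecules make up a single complex at the start and at the end. In the arrangement computed, the aromatic ring on C3 faces the ring ligand of Ru5. No bond lengths are given for the start and the end, as too few were checked. Now look at the saddle point. At the top Ru5-H5 comes to 1.90 Å, and at the top C3-H5 stands at 1.21 Å. N4-H4 comes to 1.20 Å at the top, and O2-H4 measures 1.30 Å at the top. At the top the angle Ru5-H5-C3 comes to 148°, and the angle N4-H4-O2 measures 167° at the top. At the top O2-C3 comes to 1.33 Å, and at the top Ru5-N4 is 2.09 Å. The hydride still bridges metal and carbon at the saddle point, nearer to carbon, while the proton is on the move. A stop on the way, at an ion pair in which only the hydride has moved, is not ruled out by this method, and it would mean a second saddle point.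

Now for the energies. OrbMol v2 was fitted to ωB97M-V/def2-TZVPD, and a small network taught at this level on similar steps corrected its electronic energies. Zero-point energy is left out of the electronic energies, while a hydrogen moves in this step. Counting starts at the starting minimum, with gas-phase electronic energy. The complex climbs over a 13.8 kcal/mol barrier. Just one starting arrangement and conformer of the partners was followed. The step ends 4.4 kcal/mol above its start. The complex at the finish faces a return barrier of 9.4 kcal/mol. Just this one step of the cycle was calculated.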